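`N[c:8]1[c:1](O)[n:7][nH:5][cH:6]1`

Question: how high is the barrier for closing the C6-N7 bond in `Nc1c[nH]nc1O`, and how does that number depend on the level of theory applied to the same set of optimised geometries?

Answer. The reactant, written with labels as `N[c:8]1[c:1](O)[n:7][nH:5][cH:6]1`, is a five-membered ring made of C8, C1, N7, N5 and C6. C8 carries an amino group and C1 a hydroxyl group. N7 has no substituent outside the ring, while N5 and C6 each carry one hydrogen atom. In the ring, N5 stands between N7 and C6.

The product is `N[C:8]1=[C:1](O)[N:7]2[CH:6]1[NH:5]2`. Here C6-N7 forms as a new bond across the ring. N5 is joined to both N7 and C6. The product holds a three-membered ring of N7, N5 and C6 and a four-membered ring of C8, C1, N7 and C6, and the two rings share the C6-N7 edge. The amino and hydroxyl groups stay on C8 and C1, which are drawn with a double bond between them in the product. C6 keeps its hydrogen atom and is now joined to three ring atoms. At the saddle point the reacting atoms C6 and N7 form a ring of three atoms with the bridging nitrogen.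

What does it cost to reach that saddle point, and where does the bicyclic product lie against the reactant? The convention is this: barriers are counted from the minimum at the reactant end of the path; unless something else is named they are given in electronic energy, in the gas phase, at B3LYP-D3(BJ)/def2-SVP. For the closure the calculation gives a barrier of 106.4 kcal/mol in electronic energy above the minimum at the reactant end of the path at B3LYP-D3(BJ)/def2-SVP in the gas phase. For the whole step it gives a reaction energy of 81.8 kcal/mol in electronic energy between the minima at the two ends of the path at B3LYP-D3(BJ)/def2-SVP in the gas phase.

What happens when the dispersion term is left out of the same functional and basis set? The calculation then gives a barrier of 105.7 kcal/mol in electronic energy above the minimum at the reactant end of the path at B3LYP/def2-SVP//B3LYP-D3(BJ)/def2-SVP in the gas phase, and at B3LYP-D3(BJ)/def2-SVP, in electronic energy, the D3(BJ) dispersion term moves the barrier, counted from the minimum at the reactant end of the path, by 0.7 kcal/mol, which counts as about the same. The product end comes out with a reaction energy of 80.8 kcal/mol in electronic energy between the minima at the two ends of the path at B3LYP/def2-SVP//B3LYP-D3(BJ)/def2-SVP in the gas phase.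

What does the other functional with its own basis set give? The answer of the calculation is a barrier of 104.6 kcal/mol in electronic energy above the minimum at the reactant end of the path at M06-2X/def2-TZVP//B3LYP-D3(BJ)/def2-SVP in the gas phase. The product end is described by a reaction energy of 75.1 kcal/mol in electronic energy between the minima at the two ends of the path at M06-2X/def2-TZVP//B3LYP-D3(BJ)/def2-SVP in the gas phase. As for the shift against the level of the geometries, going from B3LYP-D3(BJ)/def2-SVP to M06-2X/def2-TZVP//B3LYP-D3(BJ)/def2-SVP, in electronic energy in the gas phase, lowers the barrier, counted from the minimum at the reactant end of the path, by 1.8 kcal/mol.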